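`CCOc1cccc([C:5]#[N+:7][S-:6])c1.Cl[C:9]#[CH:4]`

The bonds that have to be made in this case are C5-C4 and S6-C9, and the reaction as drawn is `CCOc1cccc([C:5]#[N+:7][S-:6])c1.Cl[C:9]#[CH:4]>>CCOc1cccc(-[c:5]2[n:7][s:6][c:9](Cl)[cH:4]2)c1`. The step drawn here, read from left to right, is a 1,3-dipolar cycloaddition of a nitrile sulfide to an alkyne. The drawing shows no bond that breaks outright: C5-N7, a triple bond on the left, and C4-C9, the triple bond of the alkyne, both end as bonds of the new ring.

The atoms are best read in turn. In the nitrile sulfide C5 carries a benzene ring with an ethoxy group in the meta position, and the chain runs from C5 through N7 to S6, drawn with a plus on N7 and a minus on S6. In the alkyne C9 bears the chlorine and C4 the hydrogen. C5 and S6 are the two ends of the chain, and C4 and C9 are the two alkyne carbons, so each end of the chain meets one alkyne carbon. The drawing joins the chlorine-bearing C9 to S6 and the hydrogen-bearing C4 to C5. The product holds a five-membered ring of three carbons, one nitrogen and one sulfur, with the aryl group and the chlorine attached to it. The ethoxy group and the benzene ring carry no bond that changes in the drawing.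

What remains open concerns the path between these two drawn ends. The path has a single stage. Two conventions apply from here on. By bond order is meant the Wiberg bond order in the IAO basis, by charge the IAO charge. Unless something else is named, an energy here is an electronic energy at B3LYP-D3(BJ)/def2-SVP in the gas phase, and a barrier is counted from the complex of the two partners.

Where on the path does the transition state lie? The transition state lies at 21% of the stretch of the path in which the bonds change, and judged by how far the bond changes have come, the transition state is early. How high is that transition state? The calculation arrives at a barrier in electronic energy above the complex of the two partners at B3LYP-D3(BJ)/def2-SVP in the gas phase that comes to 15.3 kcal/mol. Beside it stands a barrier in electronic energy above the complex of the two partners at ωB97M-V/def2-TZVP//B3LYP-D3(BJ)/def2-SVP in the gas phase that comes to 17.4 kcal/mol.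

How long are C5-C4 and S6-C9 at a point beside the transition state? 24% into the stretch of the path in which the bonds change, the electronic energy at B3LYP-D3(BJ)/def2-SVP in the gas phase stands at 15.2 kcal/mol above the complex of the two partners; C5-C4 is 2.27 Å long (bond order 0.27), S6-C9 is 2.73 Å long (0.24).

The same four atoms, C5, C4, S6 and C9, are the ones to look at once more. 98% into that stretch the energy stands at -64.8 kcal/mol; C5-C4 is 1.49 Å long (bond order 1.18), S6-C9 is 1.89 Å long (1.06). At 98% of that stretch the path is not yet at its end: the energy there lies 12.6 kcal/mol above the minimum at the product end of the path. The calculation gives the step a -77.4 kcal/mol reaction energy in electronic energy between the minima at the two ends of the path at B3LYP-D3(BJ)/def2-SVP in the gas phase. B3LYP-D3(BJ)/def2-SVP puts this step's reaction energy too high: on the same geometries ωB97M-V/def2-TZVP gives -85.6 kcal/mol.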